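Notes to self on this step, structures before anything else: `C[CH:1]=[N+:5]=[N-:8].c1coc([C:7]#[CH:2])n1>>C[C@H:1]1[N:5]=[N:8][CH:2]=[C:7]1c1ncco1`. C1 carries a methyl group and one hydrogen, and it is doubly bonded to N5, which is doubly bonded to the terminal N8. On the other side, C7 bears the oxazole ring, attached at the ring carbon between oxygen and nitrogen, while C2 carries only a hydrogen. As drawn, from left to right, this step is a 1,3-dipolar cycloaddition of a diazo compound to an alkyne. Two bonds form, C1-C7 and N8-C2, and a five-membered ring closes. C1-N5 drops to a single bond, and C2-C7 drops from a triple to a double bond.

The forecaster reasoned that the oxazole ring would lower the alkyne's empty orbital and help C1 attack. It thought the methyl group on C1 would raise the dipole's filled orbital. The forecaster concluded that the two partners would be a reasonably matched pair. Some distortion of the linear alkyne should still be needed. The forecaster reasoned that this match and this distortion would fix the barrier. For the overall energy, the forecaster argued that two sigma bonds in place of two pi bonds should pay off better than with an alkene. It thought the saturated ring carbon C1 and the nitrogen-nitrogen double bond of the product would limit that gain.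

Now the height of the climb. The setting, unless another is named: electronic energy, ωB97M-V/def2-TZVP//B3LYP-D3(BJ)/def2-SVP, the gas phase, with a barrier measured from the separated molecules. The calculation arrives at a barrier that comes to 8.5 kcal/mol in electronic energy above the separated molecules at ωB97M-V/def2-TZVP//B3LYP-D3(BJ)/def2-SVP in the gas phase. The blind forecast of 16.5 kcal/mol for the barrier in electronic energy above the separated molecules at ωB97M-V/def2-TZVP//B3LYP-D3(BJ)/def2-SVP in the gas phase lies 8.0 kcal/mol over the calculated value.

Next I go through the kinds of energy, one at a time, for this same saddle point. The first step along that ladder brings a barrier that comes to 9.8 kcal/mol in electronic energy with zero-point energy above the separated molecules at ωB97M-V/def2-TZVP//B3LYP-D3(BJ)/def2-SVP in the gas phase. The enthalpy of activation is the heat term of the climb at constant pressure: electronic energy plus zero-point and thermal energy, with no entropy term. For this step that kind of energy gives a barrier that comes to 9.1 kcal/mol in enthalpy above the separated molecules at ωB97M-V/def2-TZVP//B3LYP-D3(BJ)/def2-SVP in the gas phase. The free-energy part of the ladder opens with a barrier that comes to 22.3 kcal/mol in free energy (harmonic, 1 atm) above the separated molecules at ωB97M-V/def2-TZVP//B3LYP-D3(BJ)/def2-SVP in the gas phase. Beside it stands a barrier that comes to 22.8 kcal/mol in free energy (low modes after Grimme, 1 atm) above the separated molecules at ωB97M-V/def2-TZVP//B3LYP-D3(BJ)/def2-SVP in the gas phase. Changing the standard state gives a barrier that comes to 20.5 kcal/mol in free energy (harmonic, 1 M) above the separated molecules at ωB97M-V/def2-TZVP//B3LYP-D3(BJ)/def2-SVP in the gas phase and a barrier that comes to 20.9 kcal/mol in free energy (low modes after Grimme, 1 M) above the separated molecules at ωB97M-V/def2-TZVP//B3LYP-D3(BJ)/def2-SVP in the gas phase.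

So far every count has started from the separated molecules. There is also a second place to start from. Starting there, the calculation has a barrier that comes to 12.7 kcal/mol in electronic energy above the complex of the two partners at ωB97M-V/def2-TZVP//B3LYP-D3(BJ)/def2-SVP in the gas phase. The same start gives a barrier that comes to 11.9 kcal/mol in enthalpy above the complex of the two partners at ωB97M-V/def2-TZVP//B3LYP-D3(BJ)/def2-SVP in the gas phase. For free energy it gives a barrier that comes to 16.8 kcal/mol in free energy (harmonic, 1 atm) above the complex of the two partners at ωB97M-V/def2-TZVP//B3LYP-D3(BJ)/def2-SVP in the gas phase.

Last, where the step leads. The path ends with a -60.3 kcal/mol reaction energy in electronic energy between the minima at the two ends of the path at ωB97M-V/def2-TZVP//B3LYP-D3(BJ)/def2-SVP in the gas phase. The geometry level gives a -56.2 kcal/mol reaction energy in electronic energy between the minima at the two ends of the path at B3LYP-D3(BJ)/def2-SVP in the gas phase. The separated molecules give a -64.4 kcal/mol reaction energy in electronic energy between the separate, relaxed molecules of the two sides at ωB97M-V/def2-TZVP//B3LYP-D3(BJ)/def2-SVP in the gas phase. The blind forecast of -44.0 kcal/mol for the reaction energy in electronic energy between the separate, relaxed molecules of the two sides at ωB97M-V/def2-TZVP//B3LYP-D3(BJ)/def2-SVP in the gas phase lies 20.4 kcal/mol over the calculated value.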